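Start with the groups that sit on or next to the reacting atoms in the reaction in front of you: `CC[C:3]#[N+:6][CH2-:9].CCC/[CH:7]=[CH:2]\C>>CCC[C@H:7]1[C:3](CC)=[N:6][CH2:9][C@H:2]1C`. The step drawn here, read from left to right, is a 1,3-dipolar cycloaddition of a nitrile ylide to an alkene. What do you see on the ylide `[CH2-:9][N+:6]#[C:3]CC`? An ethyl group sits on C3, and C3 is joined by a triple bond to N6, which carries the formal plus charge. N6 also holds C9, a methylene end with the formal minus charge. And the alkene `C/[CH:2]=[CH:7]\CCC`? Its double bond joins C7 and C2, each with one hydrogen; C7 bears a propyl group, C2 a methyl group, and the two groups are drawn cis. Which bonds change? C3-C7 forms, and C9-C2 forms. The C7-C2 double bond drops to a single bond. What do you get? You get `CCC[C@H:7]1[C:3](CC)=[N:6][CH2:9][C@H:2]1C`, a five-membered ring of C7, C3, N6, C9 and C2, with a double bond between C3 and N6 and no formal charges. Both C7 and C2 are stereocentres as drawn in it. A barrier is counted from the separated molecules; every structure stays as optimised in the gas phase; a solvent model changes the energy alone; barriers are told in electronic energy, at B3LYP-D3(BJ)/def2-SVP. This step has a barrier of 5.8 kcal/mol in the gas phase and one of 6.8 kcal/mol in a conductor-like polarizable continuum model of toluene; that makes a shift of +1.0 kcal/mol. Looking at all 166 counted steps of this class, the median shift of the barrier is +1.0 kcal/mol; eight of ten lie between +0.5 kcal/mol and +1.5 kcal/mol; this step, itself counted, lies within that span. Where a further step of this class comes in, add 1.0 kcal/mol to its barrier in the gas phase to estimate the one in the conductor-like model of toluene; that estimate has a margin of 0.5 kcal/mol (so far does the span reach from its median); the margin is as wide as the shift scatters in the class and says nothing of a model's accuracy. For the step at hand, 5.8 kcal/mol plus 1.0 kcal/mol gives 6.8 kcal/mol, the very value computed in the conductor-like model of toluene, to the tenth; without the 1.0 kcal/mol of the rule the gap is 1.0 kcal/mol.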